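`Br/[CH:4]=[CH:8]/[CH:1]=[CH2:6].O=C1OC(=O)[CH:3]=[CH:9]1`

Six atoms carry the whole change: C6, C1, C8 and C4 of the bromodiene `Br/[CH:4]=[CH:8]/[CH:1]=[CH2:6]`, and C3 and C9 of the anhydride `O=C1OC(=O)[CH:3]=[CH:9]1`. At the saddle point these reacting atoms form a ring of six, and its shape is endo.

What do the drawn structures require? C6-C9 forms and C4-C3 forms. C6-C1 drops to a single bond, and C8-C4 drops to a single bond. C1-C8 rises to a double bond. C9-C3 drops to a single bond. The bromine stays on C4, and the product is `O=C1OC(=O)[C@@H]2CC=C[C@H](Br)[C@H]12`.

Where do the geometries come from? The saddle point and the minima on both sides were optimised at B3LYP-D3(BJ)/def2-SVP in the gas phase. Every other level named below is a single point on those structures. As for the convention, unless something else is named, an energy here is an electronic energy at B3LYP-D3(BJ)/def2-SVP in the gas phase, and a barrier is counted from the separated molecules.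

How much does the number for this climb depend on the level that is asked? What does each change of level do to it? Those are the open questions, and they are taken one level at a time.

Begin with the dispersion term alone, the basis set kept. In the calculation, at B3LYP-D3(BJ)/def2-SVP, in electronic energy, the D3(BJ) dispersion term lowers the barrier, counted from the separated molecules, by 11.9 kcal/mol.

What follows when the correction is left out and the other basis set is used as well? Here, in electronic energy in the gas phase, the change from B3LYP-D3(BJ)/def2-SVP to B3LYP/6-31G(d)//B3LYP-D3(BJ)/def2-SVP raises the barrier, counted from the separated molecules, by 12.0 kcal/mol.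

What does the change of basis set do with the dispersion term kept? In electronic energy in the gas phase, the change from B3LYP-D3(BJ)/def2-SVP to B3LYP-D3(BJ)/6-31G(d)//B3LYP-D3(BJ)/def2-SVP moves the barrier, counted from the separated molecules, by 0.1 kcal/mol, which counts as about the same.

Next comes a different level in that same basis set. In electronic energy in the gas phase, the change from B3LYP-D3(BJ)/def2-SVP to M06-2X/6-31G(d)//B3LYP-D3(BJ)/def2-SVP raises the barrier, counted from the separated molecules, by 2.9 kcal/mol.

One level is left to ask about. For it, in electronic energy in the gas phase, the change from B3LYP-D3(BJ)/def2-SVP to ωB97X-D/def2-TZVP//B3LYP-D3(BJ)/def2-SVP raises the barrier, counted from the separated molecules, by 9.2 kcal/mol.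

With the shifts told, how high is the barrier itself at each level? For this saddle point, the barrier in electronic energy above the separated molecules in the gas phase, always with the saddle point and the minima on both sides as optimised at B3LYP-D3(BJ)/def2-SVP, comes to 6.9 kcal/mol at B3LYP-D3(BJ)/def2-SVP, 18.9 kcal/mol at B3LYP/6-31G(d), 18.8 kcal/mol at B3LYP/def2-SVP, 6.9 kcal/mol at B3LYP-D3(BJ)/6-31G(d), 9.8 kcal/mol at M06-2X/6-31G(d) and 16.0 kcal/mol at ωB97X-D/def2-TZVP.

How much energy separates the two sides of the step? The geometry's own level yields a reaction energy in electronic energy between the separate, relaxed molecules of the two sides at B3LYP-D3(BJ)/def2-SVP in the gas phase that comes to -46.3 kcal/mol. The uncorrected single point in the other basis set has a reaction energy in electronic energy between the separate, relaxed molecules of the two sides at B3LYP/6-31G(d)//B3LYP-D3(BJ)/def2-SVP in the gas phase that comes to -34.0 kcal/mol. Without the correction in the geometry's own basis set there is a reaction energy in electronic energy between the separate, relaxed molecules of the two sides at B3LYP/def2-SVP//B3LYP-D3(BJ)/def2-SVP in the gas phase that comes to -35.3 kcal/mol. With the correction in the other basis set the computed value is a reaction energy in electronic energy between the separate, relaxed molecules of the two sides at B3LYP-D3(BJ)/6-31G(d)//B3LYP-D3(BJ)/def2-SVP in the gas phase that comes to -45.0 kcal/mol. The next single point returns a reaction energy in electronic energy between the separate, relaxed molecules of the two sides at M06-2X/6-31G(d)//B3LYP-D3(BJ)/def2-SVP in the gas phase that comes to -49.7 kcal/mol. The remaining single point comes with a reaction energy in electronic energy between the separate, relaxed molecules of the two sides at ωB97X-D/def2-TZVP//B3LYP-D3(BJ)/def2-SVP in the gas phase that comes to -44.0 kcal/mol.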